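Three ring systems make up this molecule: a pyrrole ring, a fluorinated oxindole joined to it through a methine bridge, and a piperidine ring hanging from a methylene group. You asked: how hard is it to turn the amide that sits between them?

`c1(ccc2c(c1)/C(=C/c1c(C)[c:1](c[nH]1)[NH:7][C:2](=[O:6])[CH2:4][N:3]1CCCCC1)C(N2)=O)F`

The pyrrole carbon C1 stands beside the methyl-bearing ring carbon and holds the amide nitrogen N7. N7 carries H7 and C1, and C2 carries O6 and the methylene C4, whose other neighbour is the piperidine nitrogen N3. Put your finger on C2-N7. What happens here is a rotation around the bond from carbon to nitrogen in an N-aryl amide. H7 and C1 trade places: H7 is on the side of O6 at the outset, C1 at the finish. The source of the energies and structures is a neural network potential, OrbMol v2.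

The forecaster read the starting form as the strained cis-type amide, with the pyrrole ring on the side of the methylene, and the final form as the usual arrangement. The forecaster therefore looked for a downhill step, helped by the methyl-bearing ring moving away from the methylene and piperidine groups and by H7 turning toward N3 for a hydrogen-bonded contact. At the saddle point, the forecaster reasoned, the nitrogen lone pair left its conjugation with the carbonyl and N7 became pyramidal. The electron-rich ring already competed weakly for that lone pair, which trimmed the resonance to be lost, though the ortho methyl twisted the ring and limited that help. Starting from the higher cis-type minimum took still more off the climb of a normal secondary amide. Last, the forecaster pictured C2-N7 stretching toward a single bond at the saddle point.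

Now the calculation. The potential was built to copy ωB97M-V with def2-TZVPD. Start with the axis itself. At the outset C2-N7 is 1.37 Å, at the top 1.45 Å, at the finish 1.36 Å. The forecast of 1.44 Å for the axis at the transition state turned out 0.01 Å too short. The angle sum at N7 is 360° at the outset, about 335° at the top and 360° at the finish. At the top C2-O6 comes to 1.20 Å; it is 1.22 Å at the outset and 1.22 Å at the finish. At the outset the torsion angle O6-C2-N7-H7 is about 0°, at the top 66°, at the finish about 180°. At the outset the torsion O6-C2-N7-C1 is about 175°, at the top -58°, at the finish about 0°. At the top H7 and C1 straddle the carbonyl plane and lean toward O6. A turn about C1-N7 comes with the motion. A turn about C2-C4 comes with the motion. C2-C4 moves from 1.53 Å at the outset to 1.52 Å at the top and to 1.53 Å at the finish. At the top the torsion angle N7-C2-C4-N3 comes to -179°; it is about -110° at the outset and about -125° at the finish.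

Next comes the energy. Gas-phase electronic energy is meant, measured from the starting form. The calculation shows a barrier of 14.9 kcal/mol. One initial conformer lies behind the barrier. On the barrier the forecaster said 13.0 kcal/mol, which is 1.9 kcal/mol too low. Counted from the start, the final form is 1.0 kcal/mol lower, which leaves 15.9 kcal/mol for the reverse step. For the end minus the start the guess stood at -6.5 kcal/mol, 5.5 kcal/mol too low. Only one of the two paths over the top was followed.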